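`Cl[C:3]([CH:6]=[CH2:4])=[CH2:7].CNC(=O)[CH:2]=[CH2:1]>>CNC(=O)[C@H:2]1[CH2:4][CH:6]=[C:3](Cl)[CH2:7][CH2:1]1`

`C[C:3]([CH:6]=[CH2:4])=[CH2:7].CNC(=O)[CH:2]=[CH2:1]>>CNC(=O)[C@H:2]1[CH2:4][CH:6]=[C:3](C)[CH2:7][CH2:1]1`

As drawn, from left to right, either reaction is a Diels-Alder reaction.

The chloro member and the methyl member differ in one group: C3 of the diene bears a chlorine atom in the chloro member and a methyl group in the methyl member. Each diene is a chain of four carbons running C4, C6, C3, C7, with double bonds drawn at C4-C6 and C3-C7; C4 and C7 are its methylene ends, and C6 and C3 are its two inner carbons. The partner in both members is one dienophile, the methylamide of acrylic acid, whose double bond joins C1, a methylene end, to C2, which bears the methylcarbamoyl group. In both members C4-C2 forms and C7-C1 forms, and no bond breaks. C4-C6 drops to a single bond, C3-C7 drops to a single bond, C2-C1 drops to a single bond, and C6-C3 rises to a double bond. The changed group sits on C3, an atom that takes part in neither new bond and stands next to C7, which does. Each product is a ring of six atoms, in the order C2, C4, C6, C3, C7, C1, with its ring double bond at C6-C3. The changed group stays on C3 and the methylcarbamoyl group on C2, and these two carbons stand opposite each other in the ring.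

Either member's barrier starts from the separated molecules; every barrier below is an electronic energy in the gas phase; both levels use one set of geometries, optimised at B3LYP-D3(BJ)/def2-SVP; at 1.0 kcal/mol or less a gap counts as too close to call. The barriers at B3LYP-D3(BJ)/def2-SVP are 10.2 kcal/mol for the chloro member and 11.5 kcal/mol for the methyl member, a gap of 1.3 kcal/mol with the chloro member as the lower. For the chloro member the barrier at ωB97M-V/def2-TZVP is 16.6 kcal/mol, for the methyl member it is 18.3 kcal/mol: the chloro member has the lower barrier, by 1.7 kcal/mol. The barriers move by +6.4 kcal/mol for the chloro member and by +6.8 kcal/mol for the methyl member between B3LYP-D3(BJ)/def2-SVP and ωB97M-V/def2-TZVP; the gap between the two, counted as the methyl member's barrier less the chloro member's, changes from +1.3 kcal/mol to +1.7 kcal/mol, by 0.4 kcal/mol. Taking the counted pairs of the class together, 3,504 pairs of 3,747 reactions, the same change of level moves a barrier by 6.8 kcal/mol in the median and a pair's gap by 0.4 kcal/mol, sizes without sign; eight of ten gaps move by 0.8 kcal/mol or less; 2,050 of the pairs have a gap that is called at B3LYP-D3(BJ)/def2-SVP: at ωB97M-V/def2-TZVP the order is kept in 1,708 of these, turned round in 3 and too close to call in 339; the count takes in this pair too. Should a further pair of this class come up, what the gap is at B3LYP-D3(BJ)/def2-SVP serves as the estimate at ωB97M-V/def2-TZVP, and eight of ten stay within 0.8 kcal/mol of that; the barriers themselves move at least twice as far: 6.8 kcal/mol in the median against 0.4 kcal/mol; these numbers leave aside how near either level comes to the truth. This pair's own move of the gap, 0.4 kcal/mol, lies within the 0.8 kcal/mol that covers eight cases of ten; the chloro member has the lower barrier at B3LYP-D3(BJ)/def2-SVP and at ωB97M-V/def2-TZVP alike: the order holds.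

How often such an estimate holds was counted on some computed cases of the class; for further cases it may hold less often.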